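In `[N-:2]=[N+:3]=[O:6].CO/[CH:4]=[CH:5]/C>>CO[C@@H:4]1[O:6][N:3]=[N:2][C@H:5]1C`, the alkene carbon C4 carries a methoxy group and its neighbour C5 carries a methyl group, each with one hydrogen as well. On the other partner the chain runs from N2, with the formal negative charge, through N3, with the formal positive charge, to the terminal atom O6. In the drawing, O6 goes to the carbon with the methoxy group and N2 goes to the carbon with the methyl group. Two bonds form, O6-C4 and N2-C5. C4 then holds two oxygens, the methoxy oxygen and O6. C4-C5 drops to a single bond, and O6-N3 drops to a single bond. A ring of five atoms closes in the product, made of C4, O6, N3, N2 and C5, with a double bond drawn between N2 and N3. As drawn, from left to right, this step is a 1,3-dipolar cycloaddition of nitrous oxide to an alkene.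

Which energies belong to this step? Here the level is B3LYP-D3(BJ)/def2-SVP in the gas phase, energies are told in electronic energy and a barrier is measured from the separated molecules, save where something else is named. The saddle point and the minima on both sides were optimised at B3LYP-D3(BJ)/def2-SVP, and every other level named below is a single point on those geometries.

Two questions are open for this one saddle point. What does a change of level do to its barrier, and what height does each level then give? Take the shifts before the heights. In the calculation, going from B3LYP-D3(BJ)/def2-SVP to M06-2X/6-31G(d)//B3LYP-D3(BJ)/def2-SVP, in electronic energy in the gas phase, raises the barrier, counted from the separated molecules, by 3.7 kcal/mol. Next in line, going from B3LYP-D3(BJ)/def2-SVP to PBE0-D3(BJ)/def2-TZVP//B3LYP-D3(BJ)/def2-SVP, in electronic energy in the gas phase, raises the barrier, counted from the separated molecules, by 3.1 kcal/mol. Third of the three, going from B3LYP-D3(BJ)/def2-SVP to ωB97X-D/def2-SVP//B3LYP-D3(BJ)/def2-SVP, in electronic energy in the gas phase, raises the barrier, counted from the separated molecules, by 5.0 kcal/mol.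

How high, then, does the saddle point stand? The starting figure is a barrier of 20.8 kcal/mol above the separated molecules, in electronic energy at B3LYP-D3(BJ)/def2-SVP in the gas phase. The first single point gives a barrier of 24.5 kcal/mol above the separated molecules, in electronic energy at M06-2X/6-31G(d)//B3LYP-D3(BJ)/def2-SVP in the gas phase. Next comes a barrier of 23.9 kcal/mol above the separated molecules, in electronic energy at PBE0-D3(BJ)/def2-TZVP//B3LYP-D3(BJ)/def2-SVP in the gas phase. The third single point gives a barrier of 25.8 kcal/mol above the separated molecules, in electronic energy at ωB97X-D/def2-SVP//B3LYP-D3(BJ)/def2-SVP in the gas phase.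

One question remains, and it concerns the two ends of the path. How do the separate molecules of the two sides stand to each other? For the ring `CO[C@@H]1ON=N[C@H]1C` against its two reactants, the computed figure to begin with is a -11.6 kcal/mol reaction energy between the separate, relaxed molecules of the two sides, in electronic energy at B3LYP-D3(BJ)/def2-SVP in the gas phase. The first single point brings a -22.2 kcal/mol reaction energy between the separate, relaxed molecules of the two sides, in electronic energy at M06-2X/6-31G(d)//B3LYP-D3(BJ)/def2-SVP in the gas phase. The second has a -14.8 kcal/mol reaction energy between the separate, relaxed molecules of the two sides, in electronic energy at PBE0-D3(BJ)/def2-TZVP//B3LYP-D3(BJ)/def2-SVP in the gas phase. For the third the figure is a -15.6 kcal/mol reaction energy between the separate, relaxed molecules of the two sides, in electronic energy at ωB97X-D/def2-SVP//B3LYP-D3(BJ)/def2-SVP in the gas phase.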